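Two new sigma bonds have to be made in `CC(=O)[C:4]#[N+:1][O-:6].C/[CH:9]=[CH:7]/C>>CC(=O)[C:4]1=[N:1][O:6][C@H:7](C)[C@H:9]1C`: C4-C9 forms and O6-C7 forms, while C4-N1 drops from a triple to a double bond and C9-C7 drops to a single bond. No atom leaves either molecule. One reactant, `CC(=O)[C:4]#[N+:1][O-:6]`, has six non-hydrogen atoms. An acetyl group is attached through its carbonyl carbon to C4, which bears no hydrogen and is triply bonded to N1. N1 in turn carries O6 through a single bond. As drawn, N1 has a formal positive charge and O6 a formal negative charge. The other reactant, `C/[CH:9]=[CH:7]/C`, is a hydrocarbon of four carbons with an (E) double bond between C9 and C7. Each of these two carbons bears one methyl group and one hydrogen, so the two ends of the double bond carry the same groups. At the transition state, the reacting atoms form a ring of five atoms. The product, `CC(=O)[C:4]1=[N:1][O:6][C@H:7](C)[C@H:9]1C`, is a neutral five-membered ring. Read around the ring, the sequence is C4, N1, O6, C7, C9, and C9 is joined back to C4. The formal charges on N1 and O6 are gone. The acetyl group stays on C4, which is now a ring carbon double-bonded to N1. The methyl group on C7 ends up on the ring carbon bonded to O6, and the methyl group on C9 on the ring carbon bonded to C4. C7 and C9 each keep one hydrogen, and each is a stereocentre in the drawn product.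

As drawn, this reaction is a 1,3-dipolar cycloaddition of a nitrile oxide to an alkene; a card of that class is counted over 30 such reactions that we have computed ourselves, each with a path that joins its two ends; all of them pair a nitrile oxide with an (E)-1,2-disubstituted alkene, come from parent structures in which the group on the nitrile oxide's carbon and the (E) group across the double bond from the methyl group are varied, and have 9 to 11 non-hydrogen atoms in all. A barrier counts from the separated molecules; all energies are electronic, at ωB97M-V/def2-TZVP//B3LYP-D3(BJ)/def2-SVP in the gas phase. Eight of ten barriers of the card lie between 8.8 kcal/mol and 14.7 kcal/mol; the median is 11.7 kcal/mol. Tried on its own members, each left out in turn, the median of the others misses the calculated barrier by 2.4 kcal/mol on the mean; 43% of these estimates lie within two kcal/mol. The card's estimate for this reaction, made without it, comes to 11.9 kcal/mol. Computed for this reaction itself, the barrier is 10.0 kcal/mol. Against the card's middle eight tenths this barrier lies inside the span. The estimate is 1.9 kcal/mol too high; this miss is about as large as the card's mean error, 2.4 kcal/mol. At the saddle point, for C4-C9 eight of ten of the card's reactions have 2.12 Å to 2.23 Å, the card estimates 2.19 Å, and the calculation gives 2.20 Å; for O6-C7 eight of ten of the card's reactions have 2.19 Å to 2.61 Å, the card estimates 2.38 Å, and the calculation gives 2.60 Å. By how far its bonds have changed, this is an early transition state.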